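Exam question: follow the step from `CN1C[C@@](C)(c2ccoc2)C1=O` to its two products, and state where the transition state lies, how the two breaking bonds stand there, and how high the barrier is.

At the reactant end of the path stands the labelled molecule `C[N:9]1[CH2:3][C@@:1](C)(c2ccoc2)[C:7]1=O`. Its four-membered ring runs N9, C3, C1, C7 and back to N9. N9 carries a methyl group. C3 is a methylene group. C1 is a quaternary carbon: besides its two ring neighbours, C3 and C7, it carries a methyl group and a furan ring. C7 is the carbonyl carbon, with its oxygen outside the ring and single bonds to N9 and C1.

The reaction as drawn is `C[N:9]1[CH2:3][C@@:1](C)(c2ccoc2)[C:7]1=O>>C[N:9]=[C:7]=O.C[C:1](c1ccoc1)=[CH2:3]`. As drawn, from left to right, this step is a [2+2] cycloreversion of a beta-lactam to an alkene and an isocyanate. Two bonds of the ring break, C1-C7 and C3-N9. The two ring bonds that remain each end up double in the drawing: C1-C3 rises to a double bond in `[CH2:3]=[C:1](C)c1ccoc1`, and N9-C7 rises to a double bond in `C[N:9]=[C:7]=O`. The alkene keeps the methyl group and the furan ring on C1, with C3 as its methylene end. The isocyanate keeps the methyl group on N9 and the oxygen on C7.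

Now the path itself. What follows is electronic energy at B3LYP-D3(BJ)/def2-SVP in the gas phase, with each barrier counted from the minimum at the reactant end of the path, wherever nothing else is named. Charges are IAO charges and bond orders are Wiberg bond orders in the IAO basis. Take the two breaking bonds, C1-C7 and C3-N9: once 25% of the stretch of the path in which the bonds change lies behind, the electronic energy at B3LYP-D3(BJ)/def2-SVP in the gas phase has come to 39.4 kcal/mol above the minimum at the reactant end of the path; C1-C7 measures 1.59 Å (bond order 0.82), C3-N9 measures 1.93 Å (0.75). The atoms to watch next are the same four: C1, C7, C3 and N9.

Where does the transition state lie? 62% of the stretch of the path in which the bonds change lies before the transition state. Judged by how far the bond changes have come at the transition state, 62% on average (under 40% early, over 60% late), the transition state is late; the per cent of the stretch says where it lies on the way, which is another measure. How do C1-C7 and C3-N9 stand at that point? Once 62% of the stretch of the path in which the bonds change lies behind, the electronic energy at B3LYP-D3(BJ)/def2-SVP in the gas phase has come to 55.8 kcal/mol above the minimum at the reactant end of the path; C1-C7 measures 1.90 Å (bond order 0.44), C3-N9 measures 2.21 Å (0.26). How high is the barrier? The calculation gives a 55.8 kcal/mol barrier at B3LYP-D3(BJ)/def2-SVP in the gas phase, in electronic energy, above the minimum at the reactant end of the path. Beside it stands a 58.3 kcal/mol barrier at ωB97M-V/def2-TZVP//B3LYP-D3(BJ)/def2-SVP in the gas phase, in electronic energy, above the minimum at the reactant end of the path. The path has a single stage.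

Then C1-C7 and C3-N9 again: once 75% of the stretch of the path in which the bonds change lies behind, the electronic energy at B3LYP-D3(BJ)/def2-SVP in the gas phase has come to 52.4 kcal/mol above the minimum at the reactant end of the path; C1-C7 measures 2.05 Å (bond order 0.25), C3-N9 measures 2.28 Å (0.10). The point at 75% of that stretch is not the path's end: its energy stands 45.8 kcal/mol above the minimum at the product end of the path. The step carries a 6.6 kcal/mol reaction energy at B3LYP-D3(BJ)/def2-SVP in the gas phase, in electronic energy, between the minima at the two ends of the path.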